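Which bonds have to be made and broken in the step `CC(C)(C)[C:3](=[CH2:5])[N-:2][N+:8]#[C:7]C>>CC(C)(C)[C:3]1=[N:2][N:8]=[C:7](C)[CH2:5]1`?

As drawn, from left to right, this step is a 1,5-electrocyclisation of an N-vinyl nitrile imine.

The answer starts at C7-C5: this new bond forms between the two ends of the chain, and it is the one bond that has to be made. Between no pair of atoms is a bond lost outright; the changes elsewhere are changes of drawn bond order. C3-C5 drops to a single bond, C7-N8 drops from a triple to a double bond, and N2-C3 rises to a double bond.

The reactant, `[CH2:5]=[C:3]([N-:2][N+:8]#[C:7]C)C(C)(C)C`, is an open chain of five heavy atoms running from C5 through C3, N2 and N8 to C7, with a carbon-carbon double bond at one end and a carbon-nitrogen triple bond at the other. Its formal charges stand on neighbouring atoms: N2 is negative and N8 is positive.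

The product, `C[C:7]1=[N:8][N:2]=[C:3](C(C)(C)C)[CH2:5]1`, is a neutral five-membered ring of three carbons and two nitrogens. The two nitrogens are linked by N2-N8, and a carbon-nitrogen double bond lies on either side of that link.

At the reacting atoms, C5 is a methylene end, C7 bears a methyl group, and C3 bears a tert-butyl group.

In this class one molecule becomes another; the two reaction energies told here are taken between the reactant and the product, each at its lowest located minimum, as the product side's energy less the reactant side's; everything here is at B3LYP-D3(BJ)/def2-SVP in the gas phase, the geometries and harmonic frequencies too; each species counts as an ideal gas at 1 atm, 298.15 K.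

For this step the calculation gives a reaction energy of -40.2 kcal/mol in electronic energy and of -37.5 kcal/mol in free energy: its correction is +2.7 kcal/mol.

The correction splits into +0.5 kcal/mol from zero-point energy and thermal enthalpy and +2.2 kcal/mol from the entropy term.

For the 14,077 computed steps of whatever class in which one molecule becomes another, the largest with 26 non-hydrogen atoms, the correction has a median of 0.0 kcal/mol, and four in five lie between -1.7 kcal/mol and +2.8 kcal/mol; without a class to go by, the estimate is the electronic reaction energy itself, give or take 2.8 kcal/mol.

In this class by itself 133 steps are counted: a median correction of +3.5 kcal/mol, with four in five from +2.4 kcal/mol to +4.0 kcal/mol; this step's own correction lies inside that range.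

On a further step of the class the estimate of the reaction energy in free energy is its electronic reaction energy plus 3.5 kcal/mol, give or take 1.1 kcal/mol, as far as that range reaches from the median; what the margin covers is the correction's spread, not the error of a reaction energy.

On this step the coarser rule adds nothing: -40.2 kcal/mol against -37.5 kcal/mol computed, 2.7 kcal/mol apart, inside the coarser rule's margin of 2.8 kcal/mol.

By the class's rule the estimate is -40.2 kcal/mol plus 3.5 kcal/mol, or -36.7 kcal/mol: a gap of 0.8 kcal/mol to the computed -37.5 kcal/mol, inside that rule's margin of 1.1 kcal/mol; the nearer estimate is the class's. On the same geometries the more reliable ωB97M-V/def2-TZVP gives this step an electronic reaction energy of -51.4 kcal/mol.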